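The amine borane `[BH3-:4][NH3+:9]` and the ketone `[O:7]=[C:8](c1c(F)c(F)c(F)c(F)c1F)C(F)(F)F` are the two reactants. In the amine borane, B4 carries three hydrogens, among them H4, and is bonded to N9, which also carries three hydrogens, among them H9; as drawn, B4 bears a formal negative charge and N9 a formal positive charge. In the ketone, the carbonyl carbon C8 is double-bonded to O7 and carries no hydrogen. Its two other groups are a trifluoromethyl group and a pentafluorophenyl ring. The ring carries fluorine on all five of its other carbons, among them the two next to the carbon bonded to C8. With labels on the reacting atoms, the step reads `[BH3-:4][NH3+:9].Fc1c(F)c(F)c([C:8](C(F)(F)F)=[O:7])c(F)c1F>>[BH2:4][NH2:9].Fc1c(F)c(F)c([C@H:8](C(F)(F)F)[OH:7])c(F)c1F`. As drawn, from left to right, this step is a transfer of two hydrogens from an amine borane to a carbonyl group. The two hydrogens come from different atoms of the amine borane: H4 from boron, H9 from nitrogen. They also end on different atoms of the carbonyl group: H4 on carbon, H9 on oxygen. Two bonds break, B4-H4 and H9-N9, and two bonds form, H4-C8 and H9-O7, all four in the same step. C8-O7 drops to a single bond. No bond to a fluorine changes. In the alcohol `[OH:7][C@H:8](c1c(F)c(F)c(F)c(F)c1F)C(F)(F)F`, C8 is now a stereocentre, drawn with one configuration, and O7 bears the former H9; in `[BH2:4][NH2:9]`, B4 and N9 each carry two hydrogens and no formal charge. Electronic energies in the gas phase, barriers from the complex of the two partners; both levels on geometries from B3LYP-D3(BJ)/def2-SVP. The two molecules first bind to a complex that lies 7.9 kcal/mol below them at B3LYP/def2-SVP; the saddle point lies above that complex and 0.9 kcal/mol below the separated molecules: hence the barriers here count from the complex. Keep basis-set superposition in mind: with a double-zeta basis, partners that sit close use each other's basis functions, so the complex and the saddle point both come out a few kcal/mol too low relative to the separated molecules. At B3LYP/def2-SVP this step's barrier is 7.0 kcal/mol, at B3LYP-D3(BJ)/def2-SVP 5.9 kcal/mol: a move by -1.1 kcal/mol. That move has a median of -1.3 kcal/mol in its class (155 steps computed alike) and runs from -2.3 kcal/mol to -0.7 kcal/mol in eight of ten: this step lies inside that span. What to allow for on a next step of this class computed alike: 1.0 kcal/mol around the barrier at B3LYP/def2-SVP with the class's median added, as in eight of ten or more of these steps. For this step the sum is 5.7 kcal/mol and the barrier at B3LYP-D3(BJ)/def2-SVP 5.9 kcal/mol: 0.2 kcal/mol apart, within the allowance; taken as it is, the barrier at B3LYP/def2-SVP misses that at B3LYP-D3(BJ)/def2-SVP by 1.1 kcal/mol; this step is one of the 155 steps counted.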